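Bonds to make and bonds to break, by label, for this step: `CC(C)(C)[CH:8]=[C:5]=O.O=[C:3]=[CH:1]Cl>>CC(C)(C)[C@H:8]1[C:5](=O)[C@H:1](Cl)[C:3]1=O`. The step drawn here, read from left to right, is a [2+2] cycloaddition of two ketenes to a cyclobutane-1,3-dione.

On the left stand two ketenes, each a chain of three heavy atoms, carbon, carbon, oxygen, with two double bonds in a row. The molecule `CC(C)(C)[CH:8]=[C:5]=O` is tert-butylketene: C8 is its end carbon, with the tert-butyl group on it, and C5 is its carbonyl carbon. The molecule `O=[C:3]=[CH:1]Cl` is chloroketene: C1 is its end carbon, with the chlorine on it, and C3 is its carbonyl carbon. C8-C3 forms, a new bond from the carbon bearing the tert-butyl group to the carbonyl carbon of chloroketene. C5-C1 forms, a new bond from the carbonyl carbon of tert-butylketene to the carbon bearing the chlorine. C8-C5 drops to a single bond, and C1-C3 drops to a single bond. On the right stands one molecule, `CC(C)(C)[C@H:8]1[C:5](=O)[C@H:1](Cl)[C:3]1=O`, with a four-membered ring made of carbon alone. C8 and C1 each began with a double bond and end with four single bonds, and each is drawn as a stereocentre. C5 and C3 each began with two double bonds and end with one. C8 and C1 share no bond in the product.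

A reaction energy here is the product side's energy less the reactant side's, taken between the separate, relaxed molecules of the two sides; energies, geometries and harmonic frequencies alike come from B3LYP-D3(BJ)/def2-SVP, gas phase; in this class two molecules become one; free energies are for ideal gases at 298.15 K, each species at 1 atm. The electronic reaction energy of this step, -33.9 kcal/mol, becomes -17.4 kcal/mol in free energy: the correction amounts to +16.5 kcal/mol. The entropy term alone comes to +13.9 kcal/mol: the product is one molecule where two moved and turned freely, and that motion is now vibration; zero-point energy and thermal enthalpy make up the other +2.6 kcal/mol of the correction. For the 22,021 computed steps of whatever class in which two molecules become one, the largest with 28 non-hydrogen atoms, the corrections centre on a median of +18.1 kcal/mol, with four in five between +16.1 kcal/mol and +19.7 kcal/mol; for a step whose class is not counted, that gives: electronic reaction energy plus 18.1 kcal/mol, margin 2.0 kcal/mol. The margin is too narrow for some kinds of joining, though, whose correction is only about 15 kcal/mol. Counting this class alone, 52 steps give a median correction of +16.6 kcal/mol, four in five between +15.8 kcal/mol and +17.3 kcal/mol; this step's own correction lies inside that range. With the class known, add 16.6 kcal/mol to a further step's electronic reaction energy to get the one in free energy, with a margin of 0.8 kcal/mol, as far as that range reaches from the median; such a margin covers the correction alone and says nothing of how accurate either reaction energy is. Worked on this step, the rule by the count of molecules gives -15.8 kcal/mol; computed: -17.4 kcal/mol; 1.6 kcal/mol apart, inside the count's margin of 2.0 kcal/mol. Worked with the class's median, -33.9 kcal/mol plus 16.6 kcal/mol comes to -17.3 kcal/mol, 0.1 kcal/mol from the computed -17.4 kcal/mol, inside the class's margin of 0.8 kcal/mol; on this step the class's rule is the closer of the two.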